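`[H]/N=[C:9](\N)[C:1](=C)/[C:3](N)=[N:6]/N`

The ring in which the bonds change at the saddle point holds four atoms, C9, C1, C3 and N6, and the step is drawn as `[H]/N=[C:9](\N)[C:1](=C)/[C:3](N)=[N:6]/N>>[H]/N=[C:9](\N)[N:6](N)[C:3](N)=[C:1]=C`. Sorted by what happens to the bonds, this step stands with steps that start from one molecule, from a public data set, recomputed at one level, in which likewise a carbon-nitrogen bond forms, a carbon-carbon bond breaks, a carbon-carbon single bond becomes a double bond and a carbon-nitrogen double bond becomes a single bond. Of a structure only the changing bonds, and which of them have an atom in common, decide on membership; 10 non-hydrogen atoms is the largest member's size. The reactant is an open chain built around C1, which carries a methylene end through a carbon-carbon double bond and stands between C9 and C3. C9 bears an imino group and an amino group. C3 bears an amino group and a double bond to N6, and N6 bears an amino group of its own through a nitrogen-nitrogen single bond. In the step, C9-N6 forms and C9-C1 breaks, which takes C9 with its imino and amino groups from C1 onto N6. In the same step C3-C1 rises to a double bond and C3-N6 drops to a single bond. The product is an allene: C1 now bears two double bonds, to C3 and to the methylene end, and N6 now bears three single bonds, to C9, C3 and its amino group. Measured from the minimum at the reactant end of the path, the two barriers share one level, B3LYP-D3(BJ)/def2-SVP in the gas phase, which also gave geometries and harmonic frequencies; in this class one molecule passes through the saddle point. Vibrations keep half a quantum each even at absolute zero: the zero-point energy; its change on the way to the saddle point goes into the barrier. This step's barrier: 64.5 kcal/mol in electronic energy, 62.4 kcal/mol with zero-point energy; the correction is -2.1 kcal/mol. The class is counted over 281 steps: their median correction is -2.1 kcal/mol, and four in five of them fall between -3.2 kcal/mol and -1.4 kcal/mol; the step told here lies inside that range. The rule to carry over: electronic barrier less 2.1 kcal/mol gives the barrier with zero-point energy, within 1.1 kcal/mol for at least four in five counted steps. Checked on this step itself: 62.4 kcal/mol from the rule, 62.4 kcal/mol from the calculation, a distance of 0.0 kcal/mol, inside the margin.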